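On seeing `C[C@H](Cn1sc2ccccc2c1=O)[OH:1].CC(C)[C:9](=O)[n+:5]1ccc(N2CCCC2)cc1.C[C:7](=O)[O-:8]>>CC(C)[C:9](=O)[O:1][C@H](C)Cn1sc2ccccc2c1=O.C[C:7](=O)[OH:8].c1c[n:5]ccc1N1CCCC1`, the forecaster reasoned that the secondary alcohol would add to the activated carbonyl carbon C9 while the acetate would act as a general base.

As drawn, the step is an acyl transfer from an acyl pyridinium ion to an alcohol, with a carboxylate taking the proton.

The forecaster had the drawings, the changing bonds, the method and the questions, and no number.

Two things have to be known here: how high is the saddle point, and where does the proton stand on it?

For the height, the forecaster pictured a tight ion pair in the gas phase. It reasoned that electrostatic attraction to the cation would hold the acetate strongly. That attraction should raise the barrier, since the acetate would have to stay near the cation while the alcohol oxygen reached the carbonyl carbon. The pyrrolidine donor should make the acyl group less electrophilic, and it should leave the ring ready to depart as a neutral pyridine. The forecaster argued that the step would neutralise charge and be strongly downhill, so the saddle point should not be very high. The forecaster guessed a barrier from these points.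

For the proton, the forecaster reasoned that acetate would be a much weaker base than an alkoxide in isolation. The proton would stay on O1 if that oxygen were not bonding to carbon. As O1 gave electrons to C9, it should become a strongly acidic oxonium-like centre, and the proton should shift toward the acetate. At the saddle point the proton was expected past the midpoint, with H1-O8 the closer contact and O1-H1 stretched.

Before any height can be judged, one has to know what is being counted: barriers are counted from the starting minimum, as gas-phase electronic energy; in that minimum the molecules form a single complex.

A neural network potential named OrbMol v2 gave the energies and structures. The potential mimics ωB97M-V/def2-TZVPD. The electronic energies were corrected by a small network taught on similar steps at the potential's target DFT level.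

How high is the saddle point? The computation gives an activation barrier of 11.6 kcal/mol. One conformer and arrangement of the partners was followed, and a lower one is not ruled out.

The blind forecast of 13.0 kcal/mol for the barrier ended up 1.4 kcal/mol too high.

And the balance of the step as a whole? The computed balance is a -10.2 kcal/mol reaction energy between the path's two minima, where the products remain together as one complex.

What happens at C9 comes next. The reactant has C9-N5 at 1.46 Å at the path's reactant end, and the saddle point has C9-N5 of length 1.53 Å at the transition state. The incoming oxygen shows O1-C9 measuring 1.96 Å at the saddle, set beside O1-C9 at 1.37 Å at the product end of the path.

How much of each bond is present at the saddle point? Bond orders are of Wiberg's kind, taken from GFN2-xTB. At C9 the saddle point has O1-C9 with a bond order of 0.32 at the transition state and C9-N5 with a bond order of 0.82. In the acetate it has C7-O8 with a bond order of 1.32.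

That leaves the proton. Which oxygen holds it at the transition state? The bond orders there give O1-H1 with a bond order of 0.35 and H1-O8 with a bond order of 0.47.

H1 is bonded to O1 in the reactant, with O1-H1 of length 1.00 Å at the path's reactant end, and the optimised saddle point has an O1-H1 distance of 1.24 Å at the transition state.

The forecast of 1.30 Å for O1-H1 turned out 0.06 Å too long.

On the acetate side, the product has H1-O8 of length 0.98 Å at the end of the path, and the saddle point shows H1-O8 at 1.17 Å at the transition state.

The forecast of 1.13 Å for H1-O8 came out 0.04 Å too short. Zero-point energy is missing from the electronic energies, and a hydrogen moves in this step. The path ends with the pyridine off the carbon, and a shallow adduct in between cannot be ruled out at the reference level.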